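Start with me at the reactant end of the path, where every bond still stands as drawn. Here is the reaction, with the reacting atoms labelled: `C[S@:1](=O)c1ncco1.C[C:9](=[O:4])[O:6][OH:5]>>C[S@:1](=O)(c1ncco1)=[O:5].C[C:9]([OH:4])=[O:6]`. On the left you have two molecules. In the sulfoxide, S1 carries a methyl group, one oxygen and a ring carbon. That ring has five members, one nitrogen and one oxygen among them. In the peracid, C9 carries a methyl group, a double bond to O4 and a single bond to O6. O6 is bonded to O5, and O5 to H5.

Now go to the right-hand side and compare. You find O5 on S1, the former H5 on O4, and O6 still on C9. The sulfone keeps its methyl group and its ring, and the second product is acetic acid. That gives you four bonds to watch: S1-O5 forms, H5-O4 forms, O5-H5 breaks and O5-O6 breaks. The drawing also shows that O6-C9 rises to a double bond and C9-O4 drops to a single bond.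

As drawn, from left to right, this step is an oxidation of a sulfoxide to a sulfone by a peracid. The barrier is computed for the neutral sulfoxide and the neutral peracid in the gas phase, so it gives no rate, and this step alone does not show how a sulfoxide compares with its sulfide.

To follow the path you need two conventions. Here the level is B3LYP-D3(BJ)/def2-SVP in the gas phase, energies are told in electronic energy and a barrier is measured from the complex of the two partners, save where something else is named. Bond orders are Wiberg bond orders in the IAO basis and charges are IAO charges.

Now put your eye on the four bonds around O5 and H5: S1-O5, H5-O4, O5-H5 and O5-O6. Once 4% of the stretch of the path in which the bonds change lies behind, the electronic energy at B3LYP-D3(BJ)/def2-SVP in the gas phase has come to 7.5 kcal/mol above the complex of the two partners; S1-O5 measures 2.41 Å (bond order 0.08), H5-O4 measures 1.72 Å (0.11), O5-H5 measures 0.99 Å (0.74), O5-O6 measures 1.46 Å (0.90).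

Where does the transition state lie? 47% of the stretch of the path in which the bonds change lies before the transition state. How high is it? The calculation gives a 16.5 kcal/mol barrier at B3LYP-D3(BJ)/def2-SVP in the gas phase, in electronic energy, above the complex of the two partners. Beside it stands a 25.4 kcal/mol barrier at ωB97M-V/def2-TZVP//B3LYP-D3(BJ)/def2-SVP in the gas phase, in electronic energy, above the complex of the two partners. Is that transition state early or late? Early or late is judged here by the bond orders: on average the four forming and breaking bonds have come 29% of their way at the transition state (early under 40%, late over 60%), which makes it early; the place on the way, in per cent of the stretch, is a second measure. The path has a single stage.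

Do the four bonds change together or one after the other? Along the path S1-O5 lags behind O5-O6, and along the path O5-O6 changes before H5-O4. Along the path O5-O6 changes before O5-H5, and along the path H5-O4 and O5-H5 change together. Take S1-O5 and O5-O6 on their own. O5-O6 has made half of its change by 46% of the stretch of the path in which the bonds change, and S1-O5 has made half of its change by 63% of that stretch.

Now go past the transition state and read the same four bonds again. Once 75% of the stretch of the path in which the bonds change lies behind, the electronic energy at B3LYP-D3(BJ)/def2-SVP in the gas phase has come to 9.2 kcal/mol above the complex of the two partners; S1-O5 measures 1.80 Å (bond order 0.70), H5-O4 measures 1.41 Å (0.32), O5-H5 measures 1.13 Å (0.54), O5-O6 measures 2.09 Å (0.19). At 75% of that stretch the path is not yet at its end: the energy there lies 71.7 kcal/mol above the minimum at the product end of the path. The step has a -62.5 kcal/mol reaction energy at B3LYP-D3(BJ)/def2-SVP in the gas phase, in electronic energy, between the minima at the two ends of the path. Oxidised sulfur needs a larger basis than def2-SVP. This step's reaction energy is better taken from ωB97M-V/def2-TZVP, which on the same geometries gives -76.2 kcal/mol.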